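Question: how does the step `C[C@@:6]1(c2ccncc2)[CH:9]=[CH:7][C:5]1=O>>C/[C:6](c1ccncc1)=[CH:9]\[CH:7]=[C:5]=O` run, from the bonds that change to the height of its barrier?

Answer: at the reactant end of the path stands `C[C@@:6]1(c2ccncc2)[CH:9]=[CH:7][C:5]1=O`, a four-membered ring made of C5, C6, C9 and C7. C5 is the carbonyl carbon, bonded to oxygen by a double bond and to C6 and C7 by single bonds. C6 is a quaternary ring carbon and the stereocentre of the molecule: it bears a methyl group and a pyridine ring, attached through the ring carbon opposite the nitrogen, and it is bonded to C5 and C9. C7 and C9 each carry one hydrogen and share the double bond of the four-membered ring.

The drawn product is `C/[C:6](=[CH:9]\[CH:7]=[C:5]=O)c1ccncc1`, an open chain in which the four-membered ring is gone. Reading the two structures against each other, C5-C6 breaks, and it is the one bond that is lost. C9-C6 rises to a double bond, C7-C9 drops to a single bond, and C5-C7 rises to a double bond, so C5 ends up with two double bonds, one to C7 and one to oxygen. The step drawn here, read from left to right, is an electrocyclic ring opening of a cyclobutenone to a vinylketene. The path has a single stage.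

Three things stay open: how far C5-C6 has stretched along the way, where the transition state lies, and how high it stands. For the numbers that answer them, energies are given in electronic energy at B3LYP-D3(BJ)/def2-SVP in the gas phase, unless something else is named, and a barrier is counted from the minimum at the reactant end of the path. Throughout, the charges are IAO charges and the bond orders are of Wiberg's kind, in the IAO basis.

The bond to follow is C5-C6, between the carbonyl carbon and the quaternary carbon. How long is it, and how high is the energy, at the middle of the stretch in which the bonds change? 49% into the stretch of the path in which the bonds change, the electronic energy at B3LYP-D3(BJ)/def2-SVP in the gas phase stands at 20.1 kcal/mol above the minimum at the reactant end of the path; C5-C6 is 2.04 Å long (bond order 0.51). At which place on the path does C5-C6 pass the midpoint of its change? C5-C6 reaches half of its change at 54% of the stretch of the path in which the bonds change. Where does the transition state lie? 62% of that stretch lies before the transition state. How high does it stand? The calculation finds a barrier above the minimum at the reactant end of the path, in electronic energy at B3LYP-D3(BJ)/def2-SVP in the gas phase that comes to 21.7 kcal/mol, and beside it stands a barrier above the minimum at the reactant end of the path, in electronic energy at ωB97M-V/def2-TZVP//B3LYP-D3(BJ)/def2-SVP in the gas phase that comes to 26.9 kcal/mol. How far has the breaking bond C5-C6 gone at that saddle point? At the transition state the breaking bond stands at 61% of its change in bond order; under 40% counts as early and over 60% as late, so it is late; the per cent of the stretch measures something else, the place on the way.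

What remains of C5-C6 once the transition state is passed? 98% into the stretch of the path in which the bonds change, the electronic energy at B3LYP-D3(BJ)/def2-SVP in the gas phase stands at 12.7 kcal/mol above the minimum at the reactant end of the path; C5-C6 is 2.47 Å long (bond order 0.11). The path goes on beyond the point at 98% of that stretch: the energy there is still 21.7 kcal/mol above the minimum at the product end of the path. The step has a -9.0 kcal/mol reaction energy between the minima at the two ends of the path, in electronic energy at B3LYP-D3(BJ)/def2-SVP in the gas phase.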